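`C/[CH:1]=[CH:4]/[CH:9]=[CH2:7].C=C[CH:6]=[O:5]>>C=C[C@@H:6]1[C@@H:1](C)[CH:4]=[CH:9][CH2:7][O:5]1`

`CC(=O)/[CH:1]=[CH:4]/[CH:9]=[CH2:7].C=C[CH:6]=[O:5]>>C=C[C@H:6]1[C@H:1](C(C)=O)[CH:4]=[CH:9][CH2:7][O:5]1`

The two reactions drawn here belong to one class: read from left to right, each is a hetero-Diels-Alder reaction of a diene with a heterodienophile.

One thing differs between the two: the methyl member has a methyl group on C1 of the diene, and the acetyl member has an acetyl group there, joined through its carbonyl carbon. That makes the acetyl member's diene a ketone as well. Everything else is shared. The diene chain runs C1, C4, C9, C7, with double bonds at C1-C4 and C9-C7 and a methylene end at C7. The partner in both is acrolein, an aldehyde whose carbonyl C6-O5 is the reacting double bond; its vinyl group stays untouched on C6. C1-C6 and C7-O5 form. As drawn, no bond breaks outright: C1-C4, C9-C7 and C6-O5 each drop to a single bond, and C4-C9 rises to a double bond. The changed group sits on C1, an atom that gains a bond. Each product is a six-membered ring of O5, C6, C1, C4, C9 and C7, with one oxygen and one ring double bond. C6 bears the vinyl group. C1 bears the methyl group in the methyl member and the acetyl group, its ketone carbonyl intact, in the acetyl member. C1 and C6 are stereocentres in both products.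

Every barrier below is computed at B3LYP-D3(BJ)/def2-SVP in the gas phase; no lower barrier is named where the two lie within 1.0 kcal/mol; a barrier means, for both members, the height above the separated molecules; both kinds of energy rest on the geometries computed at B3LYP-D3(BJ)/def2-SVP, and the harmonic frequencies are computed there too; a free energy here means 298.15 K and an ideal gas at 1 atm for every molecule; from two separated molecules a barrier in free energy also counts the free motion that is lost when the two move as one at the saddle point, which the electronic energy leaves out. The members are compared by their exo transition states, and the endo ones are left out.

The methyl member's barrier stands at 22.8 kcal/mol and the acetyl member's at 20.3 kcal/mol in electronic energy; between the two lies a gap of 2.5 kcal/mol, the acetyl member being the lower.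

In free energy, the methyl member has a barrier of 37.8 kcal/mol and the acetyl member one of 35.4 kcal/mol; the acetyl member's is the lower by 2.4 kcal/mol.

From electronic energy to free energy the methyl member's barrier moves by +15.0 kcal/mol and the acetyl member's by +15.1 kcal/mol; taken as the acetyl member's barrier less the methyl member's, the gap is -2.5 kcal/mol in electronic energy and -2.4 kcal/mol in free energy, a move of 0.1 kcal/mol.

Taking the counted pairs of the class together, 509 pairs of 516 reactions, a single barrier moves by a median of 15.2 kcal/mol, the gap of a pair by a median of 0.4 kcal/mol, signs left aside; eight of ten gaps stay within 0.7 kcal/mol; among the 357 pairs with a called gap in electronic energy the order is the same in free energy for 325, the other way round for none and too close to call for 32; this pair is among those counted.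

With a further pair of the class in view, take the gap in electronic energy as the estimate of the gap in free energy, usually to within 0.7 kcal/mol; against a gap's 0.4 kcal/mol, a barrier's own median move is 15.2 kcal/mol: twice as much or more; how true the harmonic treatment is lies outside these numbers.

Worked on this pair: a move of 0.1 kcal/mol, within the allowance of 0.7 kcal/mol; the order of the two holds, with the acetyl member the lower in electronic energy as in free energy.

How often such an estimate holds was counted on some computed cases of the class; for further cases it may hold less often.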